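To the forecaster, the two molecules looked ordinary, with neither one tuned for the other. The reaction as drawn is `C=CC[N+:5](=[CH2:9])[O-:6].C1CC([CH:4]=[CH2:8])C1>>C=CC[N:5]1[CH2:9][C@H:4](C2CCC2)[CH2:8][O:6]1`. As drawn, from left to right, this step is a 1,3-dipolar cycloaddition of a nitrone to an alkene. Partner A is `C=CC[N+:5](=[CH2:9])[O-:6]`, which bears N5, O6 and C9, and partner B is `[CH2:8]=[CH:4]C1CCC1`, which bears C4 and C8.

Reading the drawing from left to right, the nitrone carries a positive nitrogen N5, a negative oxygen O6 and a methylene carbon C9 double-bonded to N5, with an allyl group on N5. The alkene carries a cyclobutyl ring on its inner carbon C4, and its other carbon C8 is a terminal methylene end. Two bonds form: C9-C4 joins the nitrone carbon to the inner alkene carbon, and O6-C8 joins the oxygen to the terminal carbon. C4-C8 drops to a single bond, and C9-N5 drops to a single bond as well. In the product the ring has five atoms, N5, C9, C4, C8 and O6, and both formal charges are gone. The allyl group and the cyclobutyl ring come through as drawn, with the allyl double bond still in place.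

The forecaster reasoned that a nitrone with nothing conjugating on its carbon should be a moderately reactive dipole. It reasoned that an alkene with only an alkyl group on it should bring no activation. The forecaster expected a barrier shaped by that lack of tuning on both sides. The forecaster expected C9-C4 to be the longer forming bond at the transition state, at the substituted carbon C4. It expected O6-C8 to be the shorter one, at the unsubstituted terminal carbon C8. The forecaster argued that swapping one pi bond and a dipole for two sigma bonds should make the step strongly exothermic. It judged the whole geometry central.

Now to the calculation, and to the shape of the route. The path has a single stage. The optimised structure has C9-C4 measuring 2.16 Å at the transition state. The forecast of 2.25 Å for C9-C4 was 0.09 Å too long, which counts as a hit. At the oxygen end of the forming ring, the calculation has O6-C8 measuring 2.12 Å. The forecast of 2.05 Å for O6-C8 was 0.07 Å too short, which counts as a hit. The finished ring then has C9-C4 measuring 1.55 Å at the product end of the path and O6-C8 measuring 1.43 Å.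

How far have the bonds come at the saddle point? Here by bond order is meant the Wiberg bond order in the IAO basis, by charge the IAO charge, at B3LYP-D3(BJ)/def2-SVP. The two new bonds show a bond order of 0.40 for C9-C4 at the transition state and a bond order of 0.36 for O6-C8. The bonds of the starting molecules stand with a bond order of 1.35 for C9-N5, a bond order of 1.51 for C4-C8 and a bond order of 1.22 for N5-O6. C9-C4 stands at 41% of its change in bond order, and O6-C8 stands at 36% of its change in bond order. On average the two forming bonds stand at 39% of their change in bond order. The blind forecast that the transition state would be central does not hold: the saddle point is early.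

Does charge pass between the two molecules on the way up? The saddle point carries a net charge of 0.00 e on partner A at the transition state and a net charge of 0.00 e on partner B at the transition state. On the orbital side, the gap from the HOMO of partner A to the LUMO of partner B at B3LYP-D3(BJ)/def2-SVP, 6.3 eV, and the gap from the HOMO of partner B to the LUMO of partner A at B3LYP-D3(BJ)/def2-SVP, 6.3 eV, are about the same.

Now for the energy. Energies are given in electronic energy at ωB97M-V/def2-TZVP//B3LYP-D3(BJ)/def2-SVP in the gas phase and a barrier is counted from the separated molecules, unless something else is named. Bending the two molecules into their saddle-point shapes comes at a cost: the electronic distortion energy of partner A at B3LYP-D3(BJ)/def2-SVP in the gas phase, 15.3 kcal/mol, is larger than that of partner B, 8.8 kcal/mol. The 15.3 kcal/mol of electronic energy to distort partner A, the 8.8 kcal/mol of electronic energy to distort partner B and the electronic interaction energy of -16.9 kcal/mol between them add up to the barrier of 7.2 kcal/mol in electronic energy above the separated molecules at B3LYP-D3(BJ)/def2-SVP in the gas phase. Over the whole step the calculation has a reaction energy of -34.4 kcal/mol at ωB97M-V/def2-TZVP//B3LYP-D3(BJ)/def2-SVP in the gas phase, in electronic energy, between the separate, relaxed molecules of the two sides.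

How high is the climb as the method changes? Keeping the structures of the saddle point and of the minima on both sides as B3LYP-D3(BJ)/def2-SVP gave them, the barrier in electronic energy above the separated molecules in the gas phase is 7.2 kcal/mol at B3LYP-D3(BJ)/def2-SVP, 15.9 kcal/mol at B3LYP/6-31G(d), 9.0 kcal/mol at ωB97X-D/def2-SVP, 13.6 kcal/mol at ωB97X-D/def2-TZVP and 12.7 kcal/mol at ωB97M-V/def2-TZVP. The blind forecast of 15.5 kcal/mol for the barrier in electronic energy above the separated molecules at ωB97M-V/def2-TZVP//B3LYP-D3(BJ)/def2-SVP in the gas phase was 2.8 kcal/mol too high.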